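Notes to self on the amidine carbon shift, `[H]/N=[C:3](/N)[N:1](C)/[C:9](N)=[N:6]/[H]>>[H]/N=[C:3](/N)[NH:6]/[C:9](N)=[N:1]/C`.

The forecaster thought at once of a shift of C3 from one nitrogen of an amidine unit to the other. What the drawn structures show: in `[H]/N=[C:3](/N)[N:1](C)/[C:9](N)=[N:6]/[H]` the nitrogen N1 carries the methyl group and is joined to both C3 and C9. N6 is the imine nitrogen on C9 and carries a hydrogen. In `[H]/N=[C:3](/N)[NH:6]/[C:9](N)=[N:1]/C` the atom C3 sits on N6, and N1 keeps only its methyl group and C9. N6-C3 forms and C3-N1 breaks. C9-N1 rises to a double bond, and N6-C9 drops to a single bond. The reacting atoms N1, C9, N6 and C3 make a ring of four atoms at the transition state.

The forecaster's route to a barrier went like this. It reasoned that a four-center shift should be costly, since the migrating carbon would have to bond partially to both nitrogens at once while its own pi system would be twisted out of conjugation. The forecaster argued that C3 should behave like a cation-like center stabilised by the lone pairs of its amino and imino nitrogens, and that N6 should be a reasonably nucleophilic imine nitrogen. From this it expected polar, addition-elimination character, with C3 expected to pyramidalise as N6 approaches. The forecaster concluded that this character should bring the barrier below that of a hydrocarbon shift of the same kind, but that the small ring and the lost conjugation should still leave a hurdle.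

On the look of the saddle point the forecaster reasoned that one carbon-nitrogen single bond would be exchanged for another of the same type. It expected the reaction energy to be close to zero, so the transition state should be central. Both partial bonds were expected to be stretched to about the same length.

Now the calculation, geometry before energy. At the reactant minimum the optimised structure has C3-N1 at 1.44 Å at the reactant end of the path. At the saddle point the calculation finds C3-N1 at 1.77 Å at the transition state. On that length, the forecast of 1.95 Å for C3-N1 came out 0.18 Å too long. The other partial bond of the ring comes out as N6-C3 at 1.75 Å. The forecast of 1.98 Å for N6-C3 came out 0.23 Å too long. For reference, the path ends with N6-C3 at 1.42 Å at the product end of the path. Set side by side, N6-C3 at the transition state, 1.75 Å, and C3-N1, 1.77 Å, are about the same.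

Next question: how far have the bonds come at the saddle point? A convention to fix for this: by bond order is meant the Wiberg bond order in the IAO basis, by charge the IAO charge, at B3LYP-D3(BJ)/def2-SVP. The two partial bonds to C3 show a bond order of 0.57 for N6-C3 at the transition state and a bond order of 0.53 for C3-N1. The two bonds at C9 show a bond order of 1.40 for C9-N1 and a bond order of 1.29 for N6-C9. Counted as progress, N6-C3 has made 55% of its change in bond order, and C3-N1 has made 47% of its change in bond order. On average the two forming and breaking bonds stand at 51% of their change in bond order. Along the path the bonds change in one stage. As for where the saddle point lies on the path, the blind forecast that the transition state would be central holds: the transition state is central.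

Charges, each beside its value in the reactant, noted for later use. C3 goes from a charge of 0.34 e on C3 at the reactant end of the path to a charge of 0.40 e on C3 at the transition state. N1 goes from a charge of -0.20 e on N1 at the reactant end of the path to a charge of -0.27 e on N1 at the transition state. N6 goes from a charge of -0.55 e on N6 at the reactant end of the path to a charge of -0.48 e on N6 at the transition state.

Finally the energies. Convention for these notes: barriers are counted from the minimum at the reactant end of the path; unless something else is named they are given in electronic energy, in the gas phase, at ωB97M-V/def2-TZVP//B3LYP-D3(BJ)/def2-SVP. Between the two ends the computed path has a -2.6 kcal/mol reaction energy in electronic energy between the minima at the two ends of the path at ωB97M-V/def2-TZVP//B3LYP-D3(BJ)/def2-SVP in the gas phase. The climb to the four-membered saddle point comes out as a barrier of 47.5 kcal/mol in electronic energy above the minimum at the reactant end of the path at ωB97M-V/def2-TZVP//B3LYP-D3(BJ)/def2-SVP in the gas phase. Set against this number, the blind forecast of 35.0 kcal/mol for the barrier in electronic energy above the minimum at the reactant end of the path at ωB97M-V/def2-TZVP//B3LYP-D3(BJ)/def2-SVP in the gas phase came out 12.5 kcal/mol too low.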